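Note to self on this step: the forecaster could see the structures, the bonds that change, the level and the medium, and it saw no number of the calculation.

The step as drawn: `c1c(C(=O)C(N(C)C)=O)c2c(n1C)c[c:9]([Cl:1])c(c2)C(=O)N1C[C@@H](N(C[C@H]1C)C(c1ccccc1)c1ccccc1)C.C[S-:2]>>C(C(=O)c1c2cc(C(=O)N3[C@H](C)CN(C(c4ccccc4)c4ccccc4)[C@@H](C)C3)[c:9](cc2n(c1)C)[S:2]C)(=O)N(C)C.[Cl-:1]`.

In kind, the step is an attack of an anionic nucleophile at a halogen-bearing aromatic carbon.

In the substrate, C9 bears Cl1, and the ring carbon next to it bears the amide carbonyl. In the product, C9 bears S2 and the chlorine is chloride. So C9-S2 forms and C9-Cl1 breaks.

One convention before any charge comes up: GFN2-xTB provided both the charges and the Wiberg bond orders.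

Now the forecaster's reasoning. The forecaster expected one concerted transition state with no stable intermediate. The forecaster reasoned that negative charge from attack at C9 would spread to the ortho and para positions. It reasoned that the ortho amide carbonyl would help, but that a partly twisted amide should give limited help. It thought the ketoamide group could help only indirectly. The ring nitrogen was thought to work against activation. The forecaster concluded that activation would be real but moderate. The forecaster reasoned that in the gas phase the thiolate's charge would be stabilised by contacts with polarised hydrogens and by the large polarisable substrate. It judged that these acceptors should bring the barrier below that of an unactivated aryl chloride. The forecaster expected addition and loss to be nearly synchronous, given a reasonably good leaving group. The C9-Cl1 bond should be moderately stretched at the transition state. The forming C9-S2 bond should be advanced at the saddle point, and it should be longer than in the product.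

Now the numbers.

OrbMol v2 (a neural network potential) produced both energies and geometries.

Gas-phase electronic energy is meant, measured from the complex of both partners.

How high is the step? The calculation gives it a barrier of 21.8 kcal/mol. Only one starting conformer and arrangement of the partners was followed.

The blind forecast of 20.0 kcal/mol for the barrier turned out 1.8 kcal/mol too low.

For the overall balance, the step has a reaction energy of -34.8 kcal/mol from start to end of the path, the products lying together as one complex.

Next, the two partners at the saddle point: the methanethiolate has given up electron density at the saddle point, and the substrate has taken up electron density at the transition state.

On to the sulfur side. The product has C9-S2 at 1.77 Å at the product end. The computed saddle point shows C9-S2 with a bond order of 0.45 at the saddle and a C9-S2 distance of 2.26 Å at the saddle.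

The guess of 2.20 Å for C9-S2 turned out 0.06 Å too short.

Then the chlorine side. The reactant has C9-Cl1 measuring 1.74 Å at the path's start. The saddle point shows C9-Cl1 with a bond order of 0.90 in the transition state and a C9-Cl1 distance of 1.81 Å in the transition structure.

The guess of 2.15 Å for C9-Cl1 came out 0.34 Å too long. The step is less synchronous than forecast, with addition running ahead of chloride loss at the saddle point. The potential imitates ωB97M-V in def2-TZVPD. A fit to DFT on steps of this kind lowered the energy of the saddle point by three tenths of a kcal/mol.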